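The forecaster thought straight away of the two cyano groups in this step: `N#Cc1cccc([N:7]=[N+:1]=[N-:5])c1.N#C[C:2](C#N)=[CH2:6]>>N#Cc1cccc([N:7]2[N:1]=[N:5][C:2](C#N)(C#N)[CH2:6]2)c1`.

As drawn, from left to right, this step is a 1,3-dipolar cycloaddition of an azide to an alkene.

Partner A is `N#Cc1cccc([N:7]=[N+:1]=[N-:5])c1`, which bears N1, N5 and N7, and partner B is `[CH2:6]=[C:2](C#N)C#N`, which bears C2 and C6.

As drawn, both cyano groups of partner B stand on C2, and C6 is a methylene end. The azide chain of partner A runs from N7 through N1 to the terminal N5, and N7 carries an aryl ring with a cyano group of its own. The bonds that form are N7-C6 and N5-C2, and C6-C2 and N7-N1 drop to single bonds. The product as drawn holds a five-membered ring.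

The forecaster reasoned that the two cyano groups would drain electron density from the alkene. It expected the empty orbital of the alkene to be concentrated on the unsubstituted carbon C6. The forecaster judged that N7 would bear appreciable negative character. It expected the approach of N7 to C6 to be the leading interaction. The forecaster argued that C2 would be the poorer partner for the terminal nitrogen. It concluded that N5-C2 should lag clearly behind N7-C6. The forecaster pictured a transition state with N7-C6 near the length of a long partial bond and N5-C2 considerably longer. It reasoned that the cyano group on the aryl ring should raise the barrier slightly. The forecaster mistakenly assumed that the placement of the terminal nitrogen on the substituted carbon would be a less favourable one, though this is the orientation normally favoured for an azide and an electron-poor alkene. On that assumption, it judged that this placement would add to the barrier as well. The forecaster concluded that one bond advanced and the other beginning would put the transition state in a central position along the path.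

In the calculation, the path has a single stage. The saddle point on that path carries a single imaginary frequency of 446i cm-1.

The optimised structure at this point has an N7-C6 distance of 1.93 Å at the transition state.

The forecast of 2.05 Å for N7-C6 turned out 0.12 Å too long, which counts as a hit.

The second forming bond appears there with an N5-C2 distance of 2.37 Å.

The forecast of 2.55 Å for N5-C2 turned out 0.18 Å too long.

The ring then closes, and the minimum on the far side has an N7-C6 distance of 1.46 Å at the product end of the path and an N5-C2 distance of 1.54 Å.

Distances alone leave open how much bonding each contact carries. Here, by bond order is meant the Wiberg bond order in the IAO basis, by charge the IAO charge, at B3LYP-D3(BJ)/def2-SVP. The computed structure has a bond order of 0.46 for N7-C6 at the transition state and a bond order of 0.25 for N5-C2. Inside the partners, the corresponding values are a bond order of 1.38 for C6-C2 and a bond order of 2.20 for N1-N5.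

N7-C6 has covered 47% of the way to its product bond order, and N5-C2 has covered 27% of the way to its product bond order. The motion across the saddle point adds its own measure: N7-C6 makes up 66% of the stretching of the two forming bonds in the imaginary mode, and N5-C2 makes up 34% of the stretching of the two forming bonds in the imaginary mode. On average the two forming bonds stand at 37% of their change in bond order at the transition state.

The blind forecast that the transition state would be central does not hold: the transition state is early.

The question of cost comes next, and unless the sentence names something else, read every energy as electronic energy at ωB97M-V/def2-TZVP on geometries from B3LYP-D3(BJ)/def2-SVP in the gas phase and every barrier as measured from the complex of the two partners. Among the frontier orbitals of the two partners, the gap from the HOMO of partner B to the LUMO of partner A at B3LYP-D3(BJ)/def2-SVP, 6.7 eV, is larger than the gap from the HOMO of partner A to the LUMO of partner B at B3LYP-D3(BJ)/def2-SVP, 4.0 eV. Charge moves between them on the way up: partner A has given up 0.13 e of charge at the transition state, and partner B has taken up 0.13 e of charge at the transition state.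

The energy spent on reshaping the partners is the first item. The electronic distortion energy of partner B at B3LYP-D3(BJ)/def2-SVP in the gas phase, 8.6 kcal/mol, is smaller than that of partner A, 17.1 kcal/mol. Against this stands an electronic interaction energy of -13.5 kcal/mol between the two distorted partners at the transition state at B3LYP-D3(BJ)/def2-SVP in the gas phase.

For the height of the saddle point, the calculation has a barrier that comes to 12.3 kcal/mol in electronic energy above the separated molecules at B3LYP-D3(BJ)/def2-SVP in the gas phase. From the complex, the same method has a barrier that comes to 17.6 kcal/mol in electronic energy above the complex of the two partners at B3LYP-D3(BJ)/def2-SVP in the gas phase. The depth of the complex is no sharp number here: in a double-zeta basis close partners borrow each other's basis functions, and that lowers both the complex and the transition state by a few kcal/mol against the separated molecules.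

A continuum medium enters at this stage. Going from the gas phase to the SMD (solvation model based on density) continuum model of toluene at B3LYP-D3(BJ)/def2-SVP, in electronic energy, lowers the barrier, counted from the separated molecules, by 2.0 kcal/mol. Going from the gas phase to the SMD (solvation model based on density) continuum model of acetonitrile at B3LYP-D3(BJ)/def2-SVP, in electronic energy, lowers the barrier, counted from the separated molecules, by 4.0 kcal/mol.

Beyond the saddle point, the ring closure comes with a reaction energy of -15.9 kcal/mol in electronic energy between the minima at the two ends of the path at ωB97M-V/def2-TZVP//B3LYP-D3(BJ)/def2-SVP in the gas phase.

Other functionals on the same structures give a barrier that comes to 22.3 kcal/mol in electronic energy above the complex of the two partners at ωB97X-D/def2-TZVP//B3LYP-D3(BJ)/def2-SVP in the gas phase. The next of them yields a barrier that comes to 20.8 kcal/mol in electronic energy above the complex of the two partners at M06-2X/6-311+G(d,p)//B3LYP-D3(BJ)/def2-SVP in the gas phase. Finally, the calculation arrives at a barrier that comes to 20.8 kcal/mol in electronic energy above the complex of the two partners at ωB97M-V/def2-TZVP//B3LYP-D3(BJ)/def2-SVP in the gas phase.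

The blind forecast of 17.0 kcal/mol for the barrier in electronic energy above the complex of the two partners at ωB97M-V/def2-TZVP//B3LYP-D3(BJ)/def2-SVP in the gas phase turned out 3.8 kcal/mol too low.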